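`[CH:5]#[N+:4][NH-:8].COC(OC)[CH:2]=[CH2:3]`

Two bonds have to be made: C5-C3 forms, joining the carbon end of `[CH:5]#[N+:4][NH-:8]` to the terminal methylene carbon of `COC(OC)[CH:2]=[CH2:3]`, and N8-C2 forms, joining the nitrogen end that carries the formal negative charge to the alkene carbon that bears the dimethoxymethyl group. No bond is broken outright. Within the alkene, C3-C2 drops to a single bond, and within the three-atom partner the triple bond C5-N4 drops to a double bond. The formal charges on N4 and N8 are gone in the product `COC(OC)[C@H:2]1[NH:8][N:4]=[CH:5][CH2:3]1`, a five-membered ring in which C2 has become a stereocentre. At the saddle point the reacting atoms C5, N4, N8, C2 and C3 form a ring of five atoms. The saddle point and the minima on both sides were optimised at B3LYP-D3(BJ)/def2-SVP in the gas phase; every other level named below is a single point on those structures. How high is the barrier of this addition, and how does the number differ from level to level? One convention comes before any value: energies are given in electronic energy at B3LYP-D3(BJ)/def2-SVP in the gas phase, unless something else is named, and a barrier is counted from the separated molecules. The shifts are taken level by level, beginning with the geometry's own functional in the other basis set: set against B3LYP-D3(BJ)/def2-SVP, B3LYP-D3(BJ)/def2-TZVP//B3LYP-D3(BJ)/def2-SVP raises the barrier, counted from the separated molecules, by 3.2 kcal/mol, both in electronic energy in the gas phase. With the second functional in the triple-zeta set, set against B3LYP-D3(BJ)/def2-SVP, PBE0-D3(BJ)/def2-TZVP//B3LYP-D3(BJ)/def2-SVP raises the barrier, counted from the separated molecules, by 2.0 kcal/mol, both in electronic energy in the gas phase. For the third, set against B3LYP-D3(BJ)/def2-SVP, ωB97M-V/def2-TZVP//B3LYP-D3(BJ)/def2-SVP raises the barrier, counted from the separated molecules, by 4.1 kcal/mol, both in electronic energy in the gas phase. The fourth functional comes with two basis sets. Set against B3LYP-D3(BJ)/def2-SVP, M06-2X/6-31G(d)//B3LYP-D3(BJ)/def2-SVP moves the barrier, counted from the separated molecules, by 0.8 kcal/mol, which counts as about the same, both in electronic energy in the gas phase. Set against B3LYP-D3(BJ)/def2-SVP, M06-2X/6-311+G(d,p)//B3LYP-D3(BJ)/def2-SVP raises the barrier, counted from the separated molecules, by 2.9 kcal/mol, both in electronic energy in the gas phase. The barriers themselves come next, starting from the geometry's own level, where the calculation gives a barrier in electronic energy above the separated molecules at B3LYP-D3(BJ)/def2-SVP in the gas phase that comes to 1.8 kcal/mol. The first single point yields a barrier in electronic energy above the separated molecules at B3LYP-D3(BJ)/def2-TZVP//B3LYP-D3(BJ)/def2-SVP in the gas phase that comes to 5.0 kcal/mol. Next stands a barrier in electronic energy above the separated molecules at PBE0-D3(BJ)/def2-TZVP//B3LYP-D3(BJ)/def2-SVP in the gas phase that comes to 3.8 kcal/mol. Then comes a barrier in electronic energy above the separated molecules at ωB97M-V/def2-TZVP//B3LYP-D3(BJ)/def2-SVP in the gas phase that comes to 5.8 kcal/mol. The last two values are a barrier in electronic energy above the separated molecules at M06-2X/6-31G(d)//B3LYP-D3(BJ)/def2-SVP in the gas phase that comes to 2.6 kcal/mol and a barrier in electronic energy above the separated molecules at M06-2X/6-311+G(d,p)//B3LYP-D3(BJ)/def2-SVP in the gas phase that comes to 4.7 kcal/mol.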